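In `C[C:3](C)(/[CH:1]=[CH:8]/C1CC1)[O:5][C:7](C(F)(F)F)=[NH:6]>>C[C:3](C)=[CH:1][C@H:8](C1CC1)[NH:6][C:7](C(F)(F)F)=[O:5]`, C3 carries two methyl groups next to O5, C1 links C3 to C8, C8 bears a cyclopropyl group, and C7 carries a trifluoromethyl group. The step drawn here, read from left to right, is a [3,3]-sigmatropic rearrangement of an allylic imidate to an amide (the Overman type). N6-C8 forms and O5-C3 breaks. C1-C8 drops to a single bond, C3-C1 rises to a double bond, C7-O5 rises to a double bond, and N6-C7 drops to a single bond. At the saddle point the reacting atoms form a ring of six atoms, in a chair.

The forecaster reasoned that the two methyl groups would ease the stretching of O5-C3. The trifluoromethyl group should weaken N6 as a nucleophile and raise the barrier somewhat. The forecaster argued that the tertiary breaking carbon and the chair geometry would put the barrier below that of an unsubstituted allyl imidate. The same trifluoromethyl group should also deepen the reaction energy by making the amide carbonyl very stable, though the forecaster's premise here is probably mistaken, since such an electron-withdrawing group usually destabilises an adjacent carbonyl. The forecaster expected an exothermic step, with an imidate becoming an amide and a disubstituted alkene becoming a trisubstituted one.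

One saddle point can be quoted in several ways, so the terms need fixing first. Unless something else is named, barriers are counted from the minimum at the reactant end of the path and given in electronic energy, in the gas phase, at ωB97M-V/def2-TZVP//B3LYP-D3(BJ)/def2-SVP. The calculation finds a barrier of 28.8 kcal/mol in electronic energy above the minimum at the reactant end of the path at ωB97M-V/def2-TZVP//B3LYP-D3(BJ)/def2-SVP in the gas phase. The blind forecast of 24.0 kcal/mol for the barrier in electronic energy above the minimum at the reactant end of the path at ωB97M-V/def2-TZVP//B3LYP-D3(BJ)/def2-SVP in the gas phase was 4.8 kcal/mol too low.

The next kinds of energy start from that bare figure. Zero-point energy brings a barrier of 27.3 kcal/mol in electronic energy with zero-point energy above the minimum at the reactant end of the path at ωB97M-V/def2-TZVP//B3LYP-D3(BJ)/def2-SVP in the gas phase, and beside it stands a barrier of 27.3 kcal/mol in enthalpy above the minimum at the reactant end of the path at ωB97M-V/def2-TZVP//B3LYP-D3(BJ)/def2-SVP in the gas phase. Free energy then gives a barrier of 27.8 kcal/mol in free energy (harmonic, 1 atm) above the minimum at the reactant end of the path at ωB97M-V/def2-TZVP//B3LYP-D3(BJ)/def2-SVP in the gas phase. The treatment of low modes turns this into a barrier of 27.4 kcal/mol in free energy (low modes after Grimme, 1 atm) above the minimum at the reactant end of the path at ωB97M-V/def2-TZVP//B3LYP-D3(BJ)/def2-SVP in the gas phase. The standard state of a free energy fixes the reference at which each species is counted, and for a dissolved species that reference is a set concentration rather than a set gas pressure. With such a reference the harmonic treatment yields a barrier of 27.8 kcal/mol in free energy (harmonic, 1 M) above the minimum at the reactant end of the path at ωB97M-V/def2-TZVP//B3LYP-D3(BJ)/def2-SVP in the gas phase, and the low-mode treatment yields a barrier of 27.4 kcal/mol in free energy (low modes after Grimme, 1 M) above the minimum at the reactant end of the path at ωB97M-V/def2-TZVP//B3LYP-D3(BJ)/def2-SVP in the gas phase.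

The geometries can stay fixed while the level of theory changes. On the geometries optimised at B3LYP-D3(BJ)/def2-SVP, the saddle point's and those of the minima on both sides, the barrier in electronic energy above the minimum at the reactant end of the path in the gas phase comes to 23.5 kcal/mol at B3LYP-D3(BJ)/def2-SVP, 25.5 kcal/mol at PBE0-D3(BJ)/def2-TZVP, 26.8 kcal/mol at ωB97X-D/6-311+G(d,p), 28.2 kcal/mol at ωB97X-D/def2-TZVP and 28.8 kcal/mol at ωB97M-V/def2-TZVP. Against the geometry's own level, in electronic energy in the gas phase, the change from B3LYP-D3(BJ)/def2-SVP to PBE0-D3(BJ)/def2-TZVP//B3LYP-D3(BJ)/def2-SVP raises the barrier, counted from the minimum at the reactant end of the path, by 2.0 kcal/mol. Likewise, in electronic energy in the gas phase, the change from B3LYP-D3(BJ)/def2-SVP to ωB97X-D/6-311+G(d,p)//B3LYP-D3(BJ)/def2-SVP raises the barrier, counted from the minimum at the reactant end of the path, by 3.3 kcal/mol, and in electronic energy in the gas phase, the change from B3LYP-D3(BJ)/def2-SVP to ωB97X-D/def2-TZVP//B3LYP-D3(BJ)/def2-SVP raises the barrier, counted from the minimum at the reactant end of the path, by 4.7 kcal/mol.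

A continuum medium comes last. For the first medium, going from the gas phase to a conductor-like polarizable continuum model of toluene at B3LYP-D3(BJ)/def2-SVP, in electronic energy, lowers the barrier, counted from the minimum at the reactant end of the path, by 2.5 kcal/mol, and going from the gas phase to the SMD (solvation model based on density) continuum model of toluene at B3LYP-D3(BJ)/def2-SVP, in electronic energy, lowers the barrier, counted from the minimum at the reactant end of the path, by 2.1 kcal/mol. For the second medium, going from the gas phase to a conductor-like polarizable continuum model of acetonitrile at B3LYP-D3(BJ)/def2-SVP, in electronic energy, lowers the barrier, counted from the minimum at the reactant end of the path, by 4.7 kcal/mol, and going from the gas phase to the SMD (solvation model based on density) continuum model of acetonitrile at B3LYP-D3(BJ)/def2-SVP, in electronic energy, lowers the barrier, counted from the minimum at the reactant end of the path, by 4.5 kcal/mol.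

That leaves where the step leads. The step ends with a -15.4 kcal/mol reaction energy in electronic energy between the minima at the two ends of the path at ωB97M-V/def2-TZVP//B3LYP-D3(BJ)/def2-SVP in the gas phase. The geometry's own level gives a -17.0 kcal/mol reaction energy in electronic energy between the minima at the two ends of the path at B3LYP-D3(BJ)/def2-SVP in the gas phase. The blind forecast of -19.0 kcal/mol for the reaction energy in electronic energy between the minima at the two ends of the path at ωB97M-V/def2-TZVP//B3LYP-D3(BJ)/def2-SVP in the gas phase was 3.6 kcal/mol too low.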